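Which bonds have to be made and broken in `O=[C:1]=[CH:5]Cl.Fc1cc(F)cc([CH:3]=[O:6])c1>>O=[C:1]1[C@H:5](Cl)[C@@H:3](c2cc(F)cc(F)c2)[O:6]1`? Two new bonds are needed: C5-C3 forms and C1-O6 forms. No bond breaks as drawn. C5-C1 drops to a single bond, and C3-O6 drops to a single bond.

Which atoms are these? The ketene `O=[C:1]=[CH:5]Cl` supplies C1 and C5. C1 carries two double bonds, one to the ketene oxygen and one to C5, and C5 bears a hydrogen and the chlorine. The aldehyde `[O:6]=[CH:3]c1cc(F)cc(F)c1` supplies C3 and O6. C3 is its carbonyl carbon, with one hydrogen and the aryl ring, and O6 is its carbonyl oxygen. The two fluorine atoms stand meta to C3 on the aryl ring, and that ring takes part in none of the bond changes.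

What does the new connectivity make? Each end of the ketene double bond finds a partner on the aldehyde: C5 pairs with C3, and C1 pairs with O6. Going round the atoms leads from C1 to C5, on to C3, on to O6 and back to C1, so a ring of four atoms closes, three carbons and one oxygen. The product `O=[C:1]1[O:6][C@H:3](c2cc(F)cc(F)c2)[C@H:5]1Cl` is a beta-lactone. The ketene oxygen stays on C1 as the carbonyl oxygen outside the ring, the chlorine stays on C5 and the aryl ring stays on C3. C5 and C3 are now stereocentres, and the product as drawn has a defined configuration at each.

How high is the saddle point between these two ends?

Each number in a solvent rests on single points at the gas-phase geometries, in electronic energy at B3LYP-D3(BJ)/def2-SVP, and is set against the gas phase; the barrier is counted from the complex of the two partners; up to 0.5 kcal/mol counts as about the same. The calculation gives this step a barrier of 17.2 kcal/mol in the gas phase. The conductor-like model lowers the barrier by 3.9 kcal/mol in acetonitrile and lowers it by 1.8 kcal/mol in toluene. SMD lowers the barrier by 4.6 kcal/mol in acetonitrile and lowers it by 2.1 kcal/mol in toluene. Between the conductor-like model and SMD the barrier differs most for acetonitrile: by 0.7 kcal/mol, SMD's being the lower.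

Charges are IAO charges. The labelled atoms are C1 and C5 of the ketene and C3 and O6 of the aldehyde, and at them C5-C3 forms, C1-O6 forms, C5-C1 drops to a single bond and C3-O6 drops to a single bond. Signs aside, the labelled atoms bear 0.17 e less charge at the transition state than at the reactant end of the path. Of every 100 steps computed alike whose labelled atoms bear over 0.10 e less charge, signs aside, at the transition state, acetonitrile in the conductor-like model lowers the barrier in 31, leaves it about the same in 35 and raises it in 34: this step is one of the 31 with the lower barrier; in SMD acetonitrile lowers this step's barrier.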